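Student: If I see only the drawn structures of this ring opening, how high a barrier and what kind of transition state would I come to, and what does the calculation give?

Let me begin with the forecaster's first thought on seeing the structures. The forecaster reasoned that this is a formal cycloreversion of a four-membered lactone, giving carbon dioxide and an enol. It reasoned that the two ring bonds to be lost sit opposite each other in the ring, and it thought that an evenly shared cleavage of the two would be unfavourable. A polar and uneven transition state was therefore expected.

Here is what anyone can read off the drawing. The reactant is `O=[C:4]1[O:5][CH2:6][CH:7]1O`, a ring of four atoms: C4, O5, C6 and C7. C4 carries the carbonyl oxygen and C7 carries the hydroxyl group. C7-C4 breaks and C6-O5 breaks. The products are `O[CH:7]=[CH2:6]` and `O=[C:4]=[O:5]`.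

Now the forecaster's reasoning on the geometry. The forecaster expected the carbon-oxygen bond C6-O5 to be largely broken at the saddle point, with carboxylate-like character on the departing fragment and cationic character on C6. The carbon-carbon bond C7-C4 was expected to be only moderately stretched.

On the barrier, the forecaster reasoned that the hydroxyl group sits on C7 and could give no direct donation to a positive charge at C6. It thought that the group's inductive pull should slightly disfavour that charge, and that a primary carbon would be a poor site for it. The forecaster argued that the hydroxyl group should help where C7-C4 breaks, by conjugating with the nascent double bond. On balance it expected a barrier close to that of an unsubstituted four-membered lactone, or slightly under it.

On the position, the forecaster reasoned that the height of the barrier and the stretch of one bond should give a transition state neither reactant-like nor product-like. It averaged one advanced bond with one that would be behind, and it guessed central.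

Bond orders (Wiberg, IAO basis) and IAO charges are ours, at B3LYP-D3(BJ)/def2-SVP on the geometries of the RGD1 data set. The saddle point and the energies are that set's own: electronic energies at B3LYP-D3/TZVP in the gas phase, each side as the set optimised it, each molecule on its own. The set assigned the saddle point to this reaction with a trained classifier, and it reports no path followed from it at a DFT level.

Take the geometry of the four reacting atoms, bond by bond. The optimised saddle point has C7-C4 at 1.78 Å at the transition state. For this carbon-carbon distance, the forecast of 1.85 Å for C7-C4 is 0.07 Å longer than the calculated value and counts as a hit. Across the ring, the same structure shows C6-O5 at 2.10 Å. The forecast of 2.15 Å for C6-O5 is 0.05 Å longer than the calculated value and counts as a hit.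

The bond orders describe the same picture in another currency. In them, the bond order of C7-C4 at the transition state, 0.55, is larger than that of C6-O5, 0.27. As shares of each bond's change: C7-C4 stands at 39% of its change in bond order at the transition state, and C6-O5 stands at 71% of its change in bond order. The two remaining ring bonds appear as C7-C6 with a bond order of 1.24 and C4-O5 with a bond order of 1.46. Over the pair that breaks, the two breaking bonds have made 55% of their change in bond order on average. Where the saddle point stands between the two sides is then the question: the blind forecast that the transition state would be central holds: the saddle point is central.

Now the energies. For the reaction as a whole the calculation finds a -21.5 kcal/mol reaction energy. The way back has a reverse barrier of 57.3 kcal/mol above the separate products. In the forward direction the climb comes out as a 35.8 kcal/mol barrier above the reactant. Against that number, the blind forecast of 42.0 kcal/mol for the barrier lies 6.2 kcal/mol over the calculated value.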